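`CC[CH2:5][C@@H:9](C=O)[O:6][C:7](SC)=[S:3]>>CC/[CH:5]=[CH:9]/C=O.CS[C:7](=[O:6])[SH:3]`

`CO[CH2:5][C@H:9](C=O)[O:6][C:7](SC)=[S:3]>>CO/[CH:5]=[CH:9]/C=O.CS[C:7](=[O:6])[SH:3]`

Each of the two reactions drawn here, read from left to right, is a Chugaev elimination.

Same in both: the carbon C9 carries an aldehyde group and the oxygen O6, and O6 is joined to the thiocarbonyl carbon C7, which holds the sulfur S3 by a double bond and also carries a methylthio group. Each reactant is thus a xanthate on the carbon next to an aldehyde. The neighbouring carbon C5 carries the hydrogen H5. S3 takes H5 from C5, and the atoms H5, S3, C7, O6, C9 and C5 form a ring of six atoms at the transition state. The H5-S3 bond forms, the H5-C5 bond breaks and the C9-O6 bond breaks. C5-C9 rises to a double bond, O6-C7 rises to a double bond, and C7-S3 drops to a single bond.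

One group differs, and it sits directly on C5, a reacting atom: the ethyl member has an ethyl group there, joined through carbon, and the methoxy member has a methoxy group, joined through its oxygen. Each member gives an unsaturated aldehyde with the C5-C9 double bond drawn trans and its own group still on C5. The second product is the same for both: C7 holds O6 as a carbonyl oxygen, the methylthio group, and S3 as a thiol sulfur bearing the former H5.

Electronic energy and the level B3LYP-D3(BJ)/def2-SVP apply to every barrier here; no structure is optimised anew in the solvent model: the geometries are the gas-phase ones; gaps of 1.0 kcal/mol or less are left uncalled; for either member a barrier is the height above the reactant at its lowest located minimum. The ethyl member's barrier stands at 35.6 kcal/mol and the methoxy member's at 38.5 kcal/mol in the gas phase: the ethyl member has the lower barrier, by 2.9 kcal/mol. In a conductor-like polarizable continuum model of acetonitrile one finds a barrier of 34.4 kcal/mol for the ethyl member and of 37.2 kcal/mol for the methoxy member; between the two lies a gap of 2.8 kcal/mol, the ethyl member being the lower. The change from the gas phase to the conductor-like model of acetonitrile moves the ethyl member's barrier by -1.2 kcal/mol and the methoxy member's by -1.3 kcal/mol; with its sign, as the methoxy member's barrier less the ethyl member's, the gap reads +2.9 kcal/mol and then +2.8 kcal/mol: a move of 0.1 kcal/mol. With 124 pairs of 141 reactions of this class counted, by size, the median move is 1.5 kcal/mol for a barrier and 0.6 kcal/mol for a gap, and eight gaps of ten move by 1.4 kcal/mol or less; of the 86 pairs with a called gap in the gas phase the order is the same in the conductor-like model of acetonitrile for 73, the other way round for none and too close to call for 13; the class's count takes in this pair too. When a further pair of the class is taken up, take the gap in the gas phase as the estimate of the gap in the conductor-like model of acetonitrile, usually to within 1.4 kcal/mol; against a gap's 0.6 kcal/mol, a barrier's own median move is 1.5 kcal/mol: twice as much or more; these numbers leave aside how near the continuum model comes to the truth. Here the gap moves by 0.1 kcal/mol, which is within the allowance of 1.4 kcal/mol; the pair's order holds: the ethyl member has the lower barrier in the gas phase and in the conductor-like model of acetonitrile.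

How often such an estimate holds was counted on some computed cases of the class; for further cases it may hold less often.

B3LYP-D3(BJ)/def2-SVP puts the gas-phase barriers too low: on the same geometries ωB97M-V/def2-TZVP gives 42.9 kcal/mol for the ethyl member and 46.4 kcal/mol for the methoxy member.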